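Look at `Clc1cccc(S[C:3]([O:4][CH2:1][CH:7]=[CH2:6])=[S:2])c1>>Clc1cccc(S[C:3](=[O:4])[S:2][CH2:6][CH:7]=[CH2:1])c1`: S2-C6 has to be made and O4-C1 has to be broken. As drawn, from left to right, this step is a concerted [3,3] rearrangement of an O-allylic thiono compound to the S-allylic thiolo compound. What does C3 carry in the reactant? You find three neighbours: S2 through a double bond, O4 through a single bond, and an unlabelled sulfur that links it to a phenyl ring, with chlorine meta to that sulfur. And what hangs on O4? An allyl group: C1 is a methylene carbon, C7 bears one hydrogen, and C6 is the methylene end, joined to C7 by a double bond. What is new in the product? C3-O4 rises to a double bond and S2-C3 drops to a single bond, so C3 now bears a carbonyl oxygen. S2 now bears the allyl group through C6, while C1-C7 rises to a double bond and C7-C6 drops to a single bond, and C1 is the methylene end. At the saddle point, you have S2, C3, O4, C1, C7 and C6 in a ring of six atoms, a boat. Gas phase, electronic energies, barriers from the reactant at its lowest located minimum; the geometries come from B3LYP-D3(BJ)/def2-SVP. This step's barrier reads 31.9 kcal/mol at M06-2X/def2-TZVP and 30.8 kcal/mol at ωB97M-V/def2-TZVP, a move by -1.1 kcal/mol. For that change the class's median is -1.1 kcal/mol over 201 steps computed alike; eight of ten lie between -1.5 kcal/mol and -0.6 kcal/mol; this step lies inside that span. The barrier at ωB97M-V/def2-TZVP of a next step computed alike is estimated by its barrier at M06-2X/def2-TZVP with the class's median added, give or take 0.5 kcal/mol: it held in eight of ten or more of these steps. Taken as it is, this step's barrier at M06-2X/def2-TZVP misses the one at ωB97M-V/def2-TZVP by 1.1 kcal/mol; once the median is added the distance is 0.0 kcal/mol (the sum: 30.8 kcal/mol): within the allowance. The 201 steps counted include this step.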